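I start with the bonds to be made and broken in `c1ccc([N+:4](=[CH2:3])[O-:1])cc1.[CH2:7]=[CH2:8]>>c1ccc([N:4]2[CH2:3][CH2:7][CH2:8][O:1]2)cc1`. Two bonds form: C3-C7 and O1-C8. C3-N4 drops to a single bond. C7-C8 drops to a single bond. N4-O1 is drawn single on both sides. Nothing breaks outright. That is my list, and I commit to it.

Now the atoms. In `[CH2:3]=[N+:4]([O-:1])c1ccccc1`, C3 is a methylene end, joined by a double bond to N4. N4 carries the formal plus charge, the phenyl ring and O1. O1 carries the formal minus charge. In `[CH2:7]=[CH2:8]`, C7 and C8 are two methylene ends joined by a double bond. So C3 has to meet C7, and O1 has to meet C8. I walk round the new ring in `c1ccc([N:4]2[CH2:3][CH2:7][CH2:8][O:1]2)cc1`: N4, C3, C7, C8, O1, and back to N4. That is a ring of five atoms. C3 ends up bonded to N4 and C7. C8 ends up bonded to C7 and O1. The phenyl ring stays on N4.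

As drawn, from left to right, this step is a 1,3-dipolar cycloaddition of a nitrone to an alkene.

I need numbers now. What follows is electronic energy at B3LYP-D3(BJ)/def2-SVP in the gas phase, with each barrier counted from the complex of the two partners, wherever nothing else is named. Charges are IAO charges and bond orders are Wiberg bond orders in the IAO basis.

I take the path from the reactant end. The atoms to look at are C3 and C7, then O1 and C8. In the calculation, at 1% of the stretch of the path in which the bonds change, the electronic energy at B3LYP-D3(BJ)/def2-SVP in the gas phase is 2.0 kcal/mol above the complex of the two partners, with C3-C7 at 2.72 Å (bond order 0.07), O1-C8 at 2.58 Å (0.07).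

Where does the transition state lie? The transition state lies at 43% of the stretch of the path in which the bonds change.

How high is it? I take a barrier of 7.9 kcal/mol above the complex of the two partners, in electronic energy at B3LYP-D3(BJ)/def2-SVP in the gas phase. Beside it stands a barrier of 11.8 kcal/mol above the complex of the two partners, in electronic energy at ωB97M-V/def2-TZVP//B3LYP-D3(BJ)/def2-SVP in the gas phase.

How far have the two forming bonds come at the transition state? At the transition state the two forming bonds stand, on average, at 33% of their change in bond order; under 40% counts as early and over 60% as late, so it is early; the per cent of the stretch measures something else, the place on the way.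

I note the shape of the path too. The path runs in one stage.

I keep my eye on C3-C7 and O1-C8 for one more point of the path. At 49% of the stretch of the path in which the bonds change, the electronic energy at B3LYP-D3(BJ)/def2-SVP in the gas phase is 7.4 kcal/mol above the complex of the two partners, with C3-C7 at 2.11 Å (bond order 0.47), O1-C8 at 2.15 Å (0.37).

The path goes on beyond the point at 49% of that stretch: the energy there is still 40.7 kcal/mol above the minimum at the product end of the path. For the step as a whole I write down a reaction energy that comes to -33.3 kcal/mol between the minima at the two ends of the path, in electronic energy at B3LYP-D3(BJ)/def2-SVP in the gas phase.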